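`O=C[C:2]([CH:3]=[CH2:7])=[CH2:5].CN(C)C(=O)C[CH:1]=[O:4]`

Both reactions start from the same diene, `O=C[C:2]([CH:3]=[CH2:7])=[CH2:5]`, and both use the same reacting unit in the partner, an aldehyde group with the atoms C1 and O4. The dimethylcarbamoyl member is drawn as `O=C[C:2]([CH:3]=[CH2:7])=[CH2:5].CN(C)C(=O)C[CH:1]=[O:4]>>CN(C)C(=O)C[C@H:1]1[CH2:7][CH:3]=[C:2](C=O)[CH2:5][O:4]1`. Two bonds form, C7-C1 and C5-O4, and these close a six-membered ring that holds O4. In the drawn product, C3-C2 rises to a double bond, while C7-C3, C2-C5 and C1-O4 each drop to a single bond.

One group differs. The aldehyde carbon C1 carries a methylene, and this methylene bears the dimethylcarbamoyl group in `CN(C)C(=O)C[CH:1]=[O:4]` and the 2-furyl group in `[O:4]=[CH:1]Cc1ccco1`. The changed group thus sits off the reacting atoms, with the methylene between it and C1.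

What does this exchange do to the barrier? Do the new bonds differ at the transition state, and does the end of the step differ? Energies are given in electronic energy at ωB97M-V/def2-TZVP//B3LYP-D3(BJ)/def2-SVP in the gas phase and a barrier is counted from the separated molecules, unless something else is named. Each member's transition state is the exo one; the endo paths are not compared here. In the calculation, from the dimethylcarbamoyl member to the 2-furyl member the barrier in electronic energy above the separated molecules at ωB97M-V/def2-TZVP//B3LYP-D3(BJ)/def2-SVP in the gas phase goes up by 1.2 kcal/mol, from 19.7 kcal/mol to 20.9 kcal/mol.

The bond to ask about next is C7-C1, the new bond at the carbon that carries the methylene. For this bond, C7-C1 at the transition state of the 2-furyl member, 2.14 Å, is longer than that bond at the transition state of the dimethylcarbamoyl member, 2.10 Å. Then comes the carbon-oxygen bond C5-O4, at the other end of the ring. The dimethylcarbamoyl member shows C7-C1 at 2.10 Å and C5-O4 at 1.98 Å at the transition state of the dimethylcarbamoyl member. The 2-furyl member shows C7-C1 at 2.14 Å and C5-O4 at 1.95 Å at the transition state of the 2-furyl member.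

Bond progress needs a scale of its own: bond orders are Wiberg bond orders in the IAO basis, at B3LYP-D3(BJ)/def2-SVP. Which new bond has come further in the 2-furyl member? Here at the transition state of the 2-furyl member, C5-O4 and C7-C1 are about equally far along. Set side by side, the two members are about the same in the C5-O4 distance, the mean share of their change in bond order that the two forming bonds have made and the synchronicity, all at the transition state. As for the position along the path, the transition state is central in both members.

The step ends in the ring product, and for this end point the reaction energy in electronic energy between the separate, relaxed molecules of the two sides at ωB97M-V/def2-TZVP//B3LYP-D3(BJ)/def2-SVP in the gas phase for the dimethylcarbamoyl member, -33.2 kcal/mol, and that for the 2-furyl member, -33.6 kcal/mol, are about the same. A second pair of barriers stands beside the first: the barrier in electronic energy above the separated molecules at B3LYP-D3(BJ)/def2-SVP in the gas phase for the dimethylcarbamoyl member, 13.4 kcal/mol, is lower than that for the 2-furyl member, 15.4 kcal/mol.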